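Begin with what the forecaster had in front of it: the structures and the bonds that change. It could see no number of the calculation, neither an energy nor a length. You get the same view, so here is the reaction as drawn: `COc1ccc(F)cc1-c1ccnc2[nH]c(C3=CC[C@@H]([N@@H+:6](CC(=O)O)[C@@:7](Oc4ccccc4)(OC(C)(C)C)[O-:4])CC3)cc12.[O:11]=[c:5]1[nH:1]cccc1>>c1(ccc(c(-c2ccnc3[nH]c(cc32)C2CC[C@H]([N:6](CC(O)=O)[C@:7](Oc3ccccc3)([OH:4])OC(C)(C)C)CC=2)c1)OC)F.[OH:11][c:5]1[n:1]cccc1`

The change drawn is a proton relay by way of 2-pyridone which converts a zwitterionic tetrahedral adduct into the neutral form.

What can you read off the drawing? In the substrate, N6 bears a positive charge and carries H6. C7 is bonded to N6 and to O4, and O4 bears a negative charge. In the pyridone, N1 carries H1, and O11 sits on C5. Two bonds form, O4-H1 and H6-O11, and two break, N6-H6 and N1-H1.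

What would you conclude from that alone? The forecaster reasoned that the charge-separated reactant should be very high in energy in the gas phase. It argued that nothing there would stabilise the alkoxide or the ammonium centre one carbon away. It expected a strong driving force from neutralising that separation. It also expected N1-H1 and N6-H6 to be stretched in the reactant. The forecaster concluded that all this should hold the barrier down.

And the lengths at the saddle point? The forecaster reasoned that the alkoxide was the strongest driver. H1 should therefore have moved toward O4, and N1-H1 should be the more stretched of the two breaking bonds. The neutral carbonyl oxygen should be a weaker base than the alkoxide, and it should become strongly basic only as the ring nitrogen loses its proton. N6-H6 should therefore be stretched less than N1-H1.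

Now for the calculation. The neural network potential OrbMol v2 yielded geometries and energies. The measure is gas-phase electronic energy, from the reactant-side minimum; at the start of the path the molecules form a single complex.

What is the balance of the step? The calculation puts it at a 0.0 kcal/mol reaction energy from the first minimum to the last, where the products stay together as one complex. At this level, and between these minima, the step falls short of the strong driving force that the forecaster expected. And how high is the climb? The optimised structures give a barrier of 7.4 kcal/mol. The blind forecast of 3.5 kcal/mol for the barrier turned out 3.9 kcal/mol too low. The start is one located arrangement of the partners, in one conformer, which need not be the lowest.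

Turn next to the geometry, and set the pictures side by side. For the bonds that form, the saddle point has O4-H1 measuring 1.18 Å at the transition state and H6-O11 at 1.27 Å at the saddle. In the product you find O4-H1 of length 1.00 Å at the product end of the path and H6-O11 at 0.99 Å in the path's last minimum. Put the two forming bonds at the transition state next to each other: O4-H1 at the transition state, 1.18 Å, is shorter than H6-O11, 1.27 Å.

What do the electrons say? Wiberg bond orders were computed with GFN2-xTB. The forming bonds show an O4-H1 bond order of 0.46 in the transition structure and an H6-O11 bond order of 0.37. The heavy-atom bonds around the relay show a C7-O4 bond order of 1.13, an N6-C7 bond order of 0.83 and an O11-C5 bond order of 1.31. The two breaking bonds show an N6-H6 bond order of 0.50 and an N1-H1 bond order of 0.41.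

That leaves the two lengths you were asked to watch. On the substrate's side you have N6-H6 of length 1.04 Å in the path's first minimum, and next to it N6-H6 at 1.23 Å in the transition structure. The forecast of 1.18 Å for N6-H6 ended up 0.05 Å too short. On the pyridone's side you have N1-H1 measuring 1.04 Å at the reactant end, and next to it N1-H1 at 1.30 Å in the transition state. The guess of 1.30 Å for N1-H1 proved right to the printed digit. The potential approximates ωB97M-V with def2-TZVPD. The energy of the saddle point was lowered by three tenths of a kcal/mol, to agree with DFT on like steps. Zero-point energy is left out of the electronic energies, while a hydrogen moves in this step.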